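`C[C:1]1(C)[S:6][CH:7]=[CH:4][CH:9]=[C:3]1c1ccc(C#N)cc1>>C[C:1](C)=[C:3](c1ccc(C#N)cc1)/[CH:9]=[CH:4]\[CH:7]=[S:6]`

`CCC(=O)[C:3]1=[CH:9][CH:4]=[CH:7][S:6][C:1]1(C)C>>CCC(=O)[C:3](/[CH:9]=[CH:4]\[CH:7]=[S:6])=[C:1](C)C`

Read from left to right, both reactions drawn here are of one class: each is a six-electron ring opening of a 2H-thiopyran, in which the bond from sulfur to the saturated ring carbon breaks, to an open-chain thiocarbonyl compound with a cis middle double bond.

The single change between the two structures is the group on C3: the 4-cyanophenyl member carries a benzene ring there, with a cyano group in the para position, and the propanoyl member carries a carbonyl carbon bearing an ethyl group. All other atoms are common to both. Each reactant contains a six-membered ring of five carbons and one sulfur, running S6, C7, C4, C9, C3, C1 and back to S6. C1 is the saturated ring carbon; it bears two methyl groups and is bonded to S6 and C3. The ring has two carbon-carbon double bonds, C4-C7 and C3-C9, joined by the single bond C9-C4.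

In each reaction, S6-C1 breaks and no bond forms, and the ring opens. C3-C9 and C4-C7 each drop to a single bond. C1-C3, C9-C4 and S6-C7 each rise to a double bond. The varied group stands next to the breaking bond: its ring atom C3 is directly bonded to C1, the carbon end of S6-C1. C3 itself neither gains nor loses a bond as drawn.

Each product is an open chain ending in a carbon-sulfur double bond between C7 and S6. Its middle double bond, C9-C4, is cis. At the other end of the chain, C3 holds the varied group and is double-bonded to C1, which retains both methyl groups.

The two barriers have the same kind of zero: the reactant at its lowest located minimum; both kinds of energy are computed on one set of geometries, optimised at B3LYP-D3(BJ)/def2-SVP, with the harmonic frequencies from there; the level and the medium stay the same throughout: B3LYP-D3(BJ)/def2-SVP, in the gas phase; which barrier is the lower is said only for gaps over 1.0 kcal/mol; for the free energies every molecule counts as an ideal gas at 1 atm and 298.15 K.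

In electronic energy one finds a barrier of 22.6 kcal/mol for the 4-cyanophenyl member and of 24.3 kcal/mol for the propanoyl member; the 4-cyanophenyl member's is the lower by 1.7 kcal/mol.

The barriers in free energy are 21.2 kcal/mol for the 4-cyanophenyl member and 22.8 kcal/mol for the propanoyl member; the 4-cyanophenyl member's is the lower by 1.6 kcal/mol.

Between electronic energy and free energy the two barriers move by -1.4 kcal/mol (the 4-cyanophenyl member) and -1.5 kcal/mol (the propanoyl member); the gap between the two, counted as the propanoyl member's barrier less the 4-cyanophenyl member's, changes from +1.7 kcal/mol to +1.6 kcal/mol, by 0.1 kcal/mol.

For the 263 pairs counted in this class, which 242 reactions make up, 1.6 kcal/mol is the median size of a barrier's move and 0.2 kcal/mol that of a gap's; eight of ten gaps move by 0.7 kcal/mol or less; of the 160 pairs whose gap is called in electronic energy, the order in free energy is the same in 150, the reverse in none and too close to call in 10; this pair is one of those counted.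

As for a further pair of this class, the gap in free energy is estimated as the gap in electronic energy, plus or minus 0.7 kcal/mol in eight cases of ten; the barriers themselves move at least twice as far: 1.6 kcal/mol in the median against 0.2 kcal/mol; these numbers leave aside how near the harmonic treatment comes to the truth.

This pair's gap moves by 0.1 kcal/mol, within the allowance of 0.7 kcal/mol; and the order stands: the lower barrier is the 4-cyanophenyl member's in electronic energy and in free energy.

How often such an estimate holds was counted on some computed cases of the class; for further cases it may hold less often.

Outside that comparison, on the same geometries, the more reliable ωB97M-V/def2-TZVP gives electronic barriers of 30.7 kcal/mol for the 4-cyanophenyl member and 31.1 kcal/mol for the propanoyl member. By those values the two barriers are too close to rank. In free energy, by the same corrections as above, they become 29.3 kcal/mol for the 4-cyanophenyl member and 29.6 kcal/mol for the propanoyl member, so there the two barriers are too close to rank.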